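Exam question: how does the reaction `CCC(=O)[N-:2][N+:1](C)=[CH2:6].COC(=O)[CH:5]=[CH2:8]>>CCC(=O)[N:2]1[N:1](C)[CH2:6][C@@H:5](C(=O)OC)[CH2:8]1` run from its two partners to the ring, and how high is its barrier?

At the reactant end stand two separate molecules, `CCC(=O)[N-:2][N+:1](C)=[CH2:6]` and `COC(=O)[CH:5]=[CH2:8]`. In the first, N1 bears a formal positive charge, a methyl group and a double bond to the methylene carbon C6. Its neighbour N2 bears the formal negative charge and a propanoyl group. In the second, C5 and C8 are joined by a double bond; C5 bears the methoxycarbonyl group, and C8 is a methylene end.

As drawn, from left to right, this step is a 1,3-dipolar cycloaddition of an azomethine imine to an alkene.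

Two bonds form, C6-C5 and N2-C8. C6-N1 drops to a single bond, and C5-C8 drops to a single bond. The drawn product is `CCC(=O)[N:2]1[CH2:8][C@H:5](C(=O)OC)[CH2:6][N:1]1C`, and it holds a five-membered ring. Going round that ring one meets N1, N2, C8, C5 and C6. Neither nitrogen bears a formal charge there, and the methoxycarbonyl group stays on C5, which is now a stereocentre. The transition state in the calculation has the endo shape, with the ester carbonyl group s-cis to the reacting C5-C8 double bond.

The setting, unless another is named: electronic energy, B3LYP-D3(BJ)/def2-SVP, the gas phase, with a barrier measured from the complex of the two partners. Bond orders are Wiberg bond orders in the IAO basis.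

Now the path itself. The atoms to watch are the two pairs that end up bonded, C6 with C5 and N2 with C8. 25% into the stretch of the path in which the bonds change, the electronic energy at B3LYP-D3(BJ)/def2-SVP in the gas phase stands at 3.6 kcal/mol above the complex of the two partners; C6-C5 is 2.57 Å long (bond order 0.14), N2-C8 is 2.25 Å long (0.24).

Where does the transition state lie? The transition state is reached at 41% of the stretch of the path in which the bonds change. How high does it stand? The calculation gives a 4.5 kcal/mol barrier at B3LYP-D3(BJ)/def2-SVP in the gas phase, in electronic energy, above the complex of the two partners. Next to it stands a 6.7 kcal/mol barrier at ωB97M-V/def2-TZVP//B3LYP-D3(BJ)/def2-SVP in the gas phase, in electronic energy, above the complex of the two partners. How far have the bond changes come at that saddle point? Judged by how far the bond changes have come at the transition state, 29% on average (under 40% early, over 60% late), the transition state is early; the per cent of the stretch says where it lies on the way, which is another measure. The path runs in one stage.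

On the product side of the transition state, the same two pairs are the ones to read, C6-C5 and N2-C8. 97% into the stretch of the path in which the bonds change, the electronic energy at B3LYP-D3(BJ)/def2-SVP in the gas phase stands at 28.3 kcal/mol below the complex of the two partners; C6-C5 is 1.67 Å long (bond order 0.88), N2-C8 is 1.56 Å long (0.92). The path goes on beyond the point at 97% of that stretch: the energy there is still 8.0 kcal/mol above the minimum at the product end of the path. The step as a whole comes out with a reaction energy of -36.3 kcal/mol at B3LYP-D3(BJ)/def2-SVP in the gas phase, in electronic energy, between the minima at the two ends of the path.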